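`COC(=O)O[C:7]1=[CH:6][CH2:9][N:2]=[N:5][CH2:1]1`

Two bonds have to break, C9-N2 and C1-N5, and none is made between atoms that were unbonded. The starting material `COC(=O)OC1=CCN=NC1`, labelled `COC(=O)O[C:7]1=[CH:6][CH2:9][N:2]=[N:5][CH2:1]1`, is a six-membered ring of C7, C6, C9, N2, N5 and C1, with the carbonate group on C7. C1 and C9 are its two methylene carbons: C1 is bonded to N5 and C7, and C9 to N2 and C6. Once both carbon-nitrogen bonds are gone, the remaining bonds of the ring change their order. C9-C6 rises to a double bond, C7-C1 rises to a double bond, and C6-C7 drops to a single bond. N5-N2 rises to a triple bond and leaves as dinitrogen, `N#N`, beside the diene `[CH2:9]=[CH:6][C:7](=[CH2:1])OC(=O)OC`, in which C1 and C9 are the two ends.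

How high is the saddle point between the ring and these products? What does each level of theory give for the barrier and for the reaction energy? The saddle point and the minima on both sides were optimised at B3LYP-D3(BJ)/def2-SVP, and the other two levels are single points on those geometries. What follows is electronic energy at B3LYP-D3(BJ)/def2-SVP in the gas phase wherever nothing else is named, with each barrier counted from the reactant at its lowest located minimum.

For the loss of dinitrogen from the ring, the calculation finds a barrier in electronic energy above the reactant at its lowest located minimum at B3LYP-D3(BJ)/def2-SVP in the gas phase that comes to 10.1 kcal/mol. The passage from the ring to the diene and dinitrogen carries a reaction energy of -32.0 kcal/mol in electronic energy between the separate, relaxed molecules of the two sides at B3LYP-D3(BJ)/def2-SVP in the gas phase.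

Which way does each single point shift the barrier, and by how much? The first single point, on the same saddle point, returns a barrier in electronic energy above the reactant at its lowest located minimum at M06-2X/6-31G(d)//B3LYP-D3(BJ)/def2-SVP in the gas phase that comes to 12.7 kcal/mol. Going from B3LYP-D3(BJ)/def2-SVP to M06-2X/6-31G(d)//B3LYP-D3(BJ)/def2-SVP, in electronic energy in the gas phase, raises the barrier, counted from the reactant at its lowest located minimum, by 2.6 kcal/mol. For the overall step, this single point yields a reaction energy of -31.2 kcal/mol in electronic energy between the separate, relaxed molecules of the two sides at M06-2X/6-31G(d)//B3LYP-D3(BJ)/def2-SVP in the gas phase.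

The second single point, again on that saddle point, comes out with a barrier in electronic energy above the reactant at its lowest located minimum at PBE0-D3(BJ)/def2-TZVP//B3LYP-D3(BJ)/def2-SVP in the gas phase that comes to 12.5 kcal/mol. Going from B3LYP-D3(BJ)/def2-SVP to PBE0-D3(BJ)/def2-TZVP//B3LYP-D3(BJ)/def2-SVP, in electronic energy in the gas phase, raises the barrier, counted from the reactant at its lowest located minimum, by 2.4 kcal/mol. The overall step, ring to diene and dinitrogen, then has a reaction energy of -27.5 kcal/mol in electronic energy between the separate, relaxed molecules of the two sides at PBE0-D3(BJ)/def2-TZVP//B3LYP-D3(BJ)/def2-SVP in the gas phase. Outside that comparison, for steps of this kind the more reliable ωB97M-V/def2-TZVP puts the reaction energy about 9 kcal/mol lower than PBE0-D3(BJ)/def2-TZVP does, which would make it about -36 kcal/mol for this step.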